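Bonds to make in `CC(=O)O/[CH:4]=[CH:1]/[CH:9]=[CH2:8].C1CC1[CH:7]=[S:5]>>CC(=O)O[C@@H:4]1[CH:1]=[CH:9][CH2:8][C@H:7](C2CC2)[S:5]1`: C8-C7 and C4-S5. The step drawn here, read from left to right, is a hetero-Diels-Alder reaction of a diene with a thiocarbonyl compound. Note to self on the partners: the diene is a chain of four carbons, C4, C1, C9, C8, with double bonds at C1-C4 and C8-C9 and a single bond at C9-C1. C4 is the substituted end: it carries one hydrogen and an acetoxy group, joined through its oxygen. C8 is a bare methylene end. The other partner has C7 double-bonded to S5, with one hydrogen and a cyclopropyl ring on C7 and nothing else on S5. C1-C4 drops to a single bond, C8-C9 drops to a single bond, C7-S5 drops to a single bond, and C9-C1 rises to a double bond. New in the product: a six-membered ring of one sulfur and five carbons, with its one double bond at C9-C1. C4 now bears the acetoxy group and S5; C7 bears the cyclopropyl ring, S5 and C8; both are drawn as defined stereocentres. Electronic energies in the gas phase, barriers from the separated molecules; both levels on geometries from B3LYP-D3(BJ)/def2-SVP. This step's numbers are for its endo transition state. From M06-2X/def2-TZVP to ωB97M-V/def2-TZVP this step's barrier goes from 11.2 kcal/mol to 11.5 kcal/mol: by +0.3 kcal/mol. In its class 148 steps are computed alike, median move +0.6 kcal/mol; eight of ten moves range from -0.5 kcal/mol to +1.2 kcal/mol: this step lies inside that span. Here the allowance outweighs the class's median move, +0.6 kcal/mol; for a next step computed alike, put the ωB97M-V/def2-TZVP barrier at the M06-2X/def2-TZVP barrier plus the class's median, allowance 1.1 kcal/mol: among the steps counted the allowance covered eight of ten or more. Left as they are, this step's two barriers are 0.3 kcal/mol apart; after the median is added the sum, 11.8 kcal/mol, stands 0.3 kcal/mol away, within the allowance. The 148 steps counted do not include this step.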